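I start at the reactant end, with every bond as drawn. The step is `Br[C:6]#[N+:5][O-:8].FC(F)(F)Oc1ccc([C:2]#[N:1])cc1>>FC(F)(F)Oc1ccc(-[c:2]2[o:8][n:5][c:6](Br)[n:1]2)cc1`. I read the left side atom by atom. C6 carries the bromine and has a triple bond to N5. N5 carries O8. N5 has a formal positive charge and O8 a formal negative one. Now the second molecule. C2 has a triple bond to N1. C2 is joined to a benzene ring, and the trifluoromethoxy group stands opposite it on that ring. Now the right side. I find a new ring of five atoms: C2, O8, N5, C6 and N1. Bromine stays on C6. The benzene ring stays on C2.

The step drawn here, read from left to right, is a 1,3-dipolar cycloaddition of a nitrile oxide to a nitrile.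

Two bonds form: C6-N1 and O8-C2. C6 goes to N1, and O8 goes to C2. No bond breaks in the drawing. N1-C2 and C6-N5 stay in the new ring, and N5-O8 stays there too. Three things are open for me: where the transition state lies, how high it stands, and whether the two new bonds change together or one after the other.

I fix my terms now. Barriers are counted from the complex of the two partners; unless something else is named they are given in electronic energy, in the gas phase, at B3LYP-D3(BJ)/def2-SVP. Bond orders are Wiberg bond orders in the IAO basis.

I put my eye on the pairs C6-N1 and O8-C2. 1% into the stretch of the path in which the bonds change, the electronic energy at B3LYP-D3(BJ)/def2-SVP in the gas phase stands at 11.0 kcal/mol above the complex of the two partners; C6-N1 is 2.37 Å long (bond order 0.07), O8-C2 is 2.56 Å long (0.06).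

Where does the transition state lie? The transition state comes at 27% of the stretch of the path in which the bonds change.

How high does it stand? The calculation finds a barrier of 15.9 kcal/mol in electronic energy above the complex of the two partners at B3LYP-D3(BJ)/def2-SVP in the gas phase. Beside it the calculation also has a barrier of 17.9 kcal/mol in electronic energy above the complex of the two partners at ωB97M-V/def2-TZVP//B3LYP-D3(BJ)/def2-SVP in the gas phase.

How far have the two forming bonds come at that point? The two forming bonds have made 20% of their change in bond order at the transition state, on average: by that measure (under 40% early, over 60% late) it is early; where it lies on the way, in per cent of the stretch, is another measure.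

Do C6-N1 and O8-C2 change together, or one after the other? Along the path C6-N1 changes before O8-C2.

Where does each pass the middle of its change? C6-N1 reaches half of its change at 45% of the stretch of the path in which the bonds change, and O8-C2 reaches half of its change at 64% of that stretch. The path runs in one stage.

I look again at C6-N1 and O8-C2. 99% into the stretch of the path in which the bonds change, the electronic energy at B3LYP-D3(BJ)/def2-SVP in the gas phase stands at 41.0 kcal/mol below the complex of the two partners; C6-N1 is 1.39 Å long (bond order 1.22), O8-C2 is 1.45 Å long (1.05). At 99% of that stretch the path is not yet at its end: the energy there lies 14.2 kcal/mol above the minimum at the product end of the path. The whole step comes with a -55.2 kcal/mol reaction energy in electronic energy between the minima at the two ends of the path at B3LYP-D3(BJ)/def2-SVP in the gas phase.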